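`CC(=O)[N-:7][N+:8](C)=[CH2:9].C[CH:3]=[CH2:5]>>CC(=O)[N:7]1[N:8](C)[CH2:9][C@@H:3](C)[CH2:5]1`

`CC(=O)[N-:7][N+:8](C)=[CH2:9].O=C[CH:3]=[CH2:5]>>CC(=O)[N:7]1[N:8](C)[CH2:9][C@H:3](C=O)[CH2:5]1`

One class holds both reactions shown: taken from left to right as drawn, either one is a 1,3-dipolar cycloaddition of an azomethine imine to an alkene.

The group on C3 is the single change: methyl in the methyl member, formyl in the formyl member. The left-hand side of each reaction holds two separate molecules, the same azomethine imine and an alkene. In the azomethine imine, the chain N7, N8, C9 carries a negative formal charge on N7, which bears the acetyl group, and a positive formal charge on N8, which is double-bonded to the methylene carbon C9. In the alkene, C3 is double-bonded to the methylene carbon C5. The right-hand side of each reaction is one molecule, a saturated five-membered ring of N7, N8, C9, C3 and C5, and it carries no formal charges. Two bonds form, C9-C3 and N7-C5. C9-N8 drops to a single bond, and so does C3-C5. The changed group is bonded directly to C3, an atom whose bonds change, on both sides: on the left-hand side it stands on an alkene carbon, and on the right-hand side on a ring carbon between C9 and C5.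

One definition serves both members: right-hand side less left-hand side, taken between the separate, relaxed molecules of the two sides; the reaction energies compared are electronic ones, from the single level B3LYP-D3(BJ)/def2-SVP; reaction energies are ranked with their signs, the more negative being the lower, and not ranked at 1.0 kcal/mol or less apart; structures are not part of the comparison: reactants and products are the gas-phase ones in both media. The methyl member's reaction energy in the gas phase amounts to -47.2 kcal/mol, the formyl member's to -44.8 kcal/mol; the difference comes to 2.4 kcal/mol, and the lower value belongs to the methyl member. The methyl member has a reaction energy of -44.6 kcal/mol in a conductor-like polarizable continuum model of acetonitrile, the formyl member one of -41.2 kcal/mol; the methyl member's reaction energy is the lower of the two, by 3.4 kcal/mol. Subtracting the methyl member's reaction energy from the formyl member's gives the energy of a formal exchange: the formyl member's reaction forwards, the methyl member's backwards. From the gas phase to the conductor-like model of acetonitrile, +2.6 kcal/mol is the shift of the methyl member's reaction energy and +3.6 kcal/mol that of the formyl member's; the difference reads +2.4 kcal/mol in the gas phase and +3.4 kcal/mol in the conductor-like model of acetonitrile and so changes by 1.0 kcal/mol. The count for this class covers 113 pairs built from 146 reactions: a reaction energy shifts by 4.2 kcal/mol in the median, a difference by 1.0 kcal/mol (sizes only); eight in ten differences change by 1.7 kcal/mol at most; 82 pairs can be ranked in the gas phase, and in the conductor-like model of acetonitrile the ranking is unchanged in 71, reversed in 1 and lost, as too close, in 10; this pair is part of that count. Given a further pair from this class, the difference in the gas phase serves as the estimate in the conductor-like model of acetonitrile, to within 1.7 kcal/mol eight times out of ten; the lower member stays the lower in 71 of 82 pairs that can be ranked; single reaction energies are shifted at least twice as much, 4.2 kcal/mol against 1.0 kcal/mol in the median; whether the continuum model is right in itself, these counts do not say. In this pair the difference changes by 1.0 kcal/mol, within the rule's 1.7 kcal/mol; and the methyl member keeps the lower reaction energy from the gas phase to the conductor-like model of acetonitrile.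

How often such an estimate holds was counted on some computed cases of the class; for further cases it may hold less often.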